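What can be said about the barrier of a rearrangement before anything is computed for the molecule itself? The drawings come first. The reactant `[H]/N=[C:5]1\[N:9]([CH2:7]C)[CH:2]1C` holds a ring of three atoms, C2, C5 and N9. C5 carries an imine nitrogen outside the ring, C2 carries a methyl group, and N9 carries an ethyl group through its methylene carbon C7. The product `C[CH2:7][CH:2](C)[N:9]=[C:5]=N` is an open chain. C7 is now attached to C2, so C2-C7 forms. The ring bond C2-C5 breaks, and C7-N9 breaks as the ethyl group leaves nitrogen. N9-C5, drawn single in the reactant, rises to a double bond in the product. The reacting atoms C2, C5, N9 and C7 form a ring of four atoms at the transition state.

A molecule of this size has relatives that have already been treated, and they supply the reference.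

What makes these reactions one class: C2-C7 forms, C2-C5 and C7-N9 break, and N9-C5 changes its bond order; one reactant molecule; the RGD1 data set, computed anew at B3LYP-D3(BJ)/def2-SVP. Nothing else is shared by rule. The numbers of the class are counted over 31 of the reactions of this class from the RGD1 data set that we have computed anew, each with a path of our own that joins its two ends.

Geometry is taken up ahead of energy. How long are the three bonds at the saddle points of the class? For the forming bond the statistics hold a median C2-C7 length of 1.95 Å at the transition states of the class and a 10th-percentile C2-C7 length of 1.68 Å. For the ring bond they hold a median C2-C5 length of 2.07 Å. For the bond from nitrogen to the migrating carbon the spread is described by a 10th-percentile C7-N9 length of 1.50 Å and a 90th-percentile C7-N9 length of 1.89 Å.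

How do such numbers carry over to the present molecule? For the new bond, the class card's estimate of 1.97 Å for C2-C7 at the transition state, made without this reaction, came out 0.02 Å too long. For the ring bond, the class card's estimate of 2.12 Å for C2-C5 at the transition state, made without this reaction, came out 0.66 Å too long. For the third bond, the class card's estimate of 1.59 Å for C7-N9 at the transition state, made without this reaction, came out 0.30 Å too short. The optimised saddle point itself has C2-C7 at 1.95 Å and C2-C5 at 1.46 Å and C7-N9 at 1.89 Å at the transition state.

Which of the three changes has come furthest there? A convention is needed for that question: bond orders are Wiberg bond orders in the IAO basis, at B3LYP-D3(BJ)/def2-SVP. On this scale, at the transition state, C7-N9 and C2-C7 are about equally far along, and at the transition state, C2-C5 is less advanced than C7-N9. As to its place on the path, the transition state is early.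

Only now do the energies enter, and their convention is stated once: what follows is electronic energy at ωB97M-V/def2-TZVP on geometries from B3LYP-D3(BJ)/def2-SVP in the gas phase wherever nothing else is named, with each barrier counted from the minimum at the reactant end of the path. The anchor is a median barrier of the class of 84.1 kcal/mol in electronic energy above the minimum at the reactant end of the path. How does a transfer to the present reaction fare? In the event, the class card's estimate of 84.9 kcal/mol for the barrier in electronic energy above the minimum at the reactant end of the path at ωB97M-V/def2-TZVP//B3LYP-D3(BJ)/def2-SVP in the gas phase, made without this reaction, came out 12.2 kcal/mol too high. How reliable is a procedure of this sort over its own set? The test yields a mean absolute error of 12.4 kcal/mol for the card's own estimate of the barrier in electronic energy (the median of the other members), each member left out in turn. For the molecule itself, the calculation finds a 72.7 kcal/mol barrier in electronic energy above the minimum at the reactant end of the path at ωB97M-V/def2-TZVP//B3LYP-D3(BJ)/def2-SVP in the gas phase. The two ends of the path are separated by a reaction energy of -27.1 kcal/mol in electronic energy between the minima at the two ends of the path at ωB97M-V/def2-TZVP//B3LYP-D3(BJ)/def2-SVP in the gas phase.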